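In `C[S@:8](=[O:1])[CH2:9][CH2:3]CCl` the sulfur S8 carries a methyl group, the oxygen O1 and the methylene carbon C9. C9 is bonded to C3, and C3 bears the hydrogen H3 and a chloromethyl group. Oxygen and hydrogen are thus linked through the chain O1, S8, C9, C3, H3, and the products `C[S:8][OH:1]` and `[CH2:9]=[CH:3]CCl` tell what has to happen along it. H3-O1 forms, H3-C3 breaks and C9-S8 breaks, while C3-C9 rises to a double bond and S8-O1 drops to a single bond. The sulfur fragment leaves with the hydrogen on its oxygen, and the carbon fragment leaves as an alkene that keeps the chloromethyl group on C3. All five changes belong to the same step, so one saddle point separates the sulfoxide from the two products. How high does that saddle point lie, and how does the answer depend on the level at which the energy is evaluated? The saddle point and the minima on both sides were optimised at B3LYP-D3(BJ)/def2-SVP; every other level enters as a single point on those structures. A convention comes in front of the energies: barriers are counted from the reactant at its lowest located minimum; unless something else is named they are given in electronic energy, in the gas phase, at B3LYP-D3(BJ)/def2-SVP. At the geometry's own level the elimination has a 24.4 kcal/mol barrier in electronic energy above the reactant at its lowest located minimum at B3LYP-D3(BJ)/def2-SVP in the gas phase. The products are reached with a 14.0 kcal/mol reaction energy in electronic energy between the separate, relaxed molecules of the two sides at B3LYP-D3(BJ)/def2-SVP in the gas phase. What do the other levels give for the same climb? Among the remaining levels, the next one yields a 27.2 kcal/mol barrier in electronic energy above the reactant at its lowest located minimum at B3LYP/6-31G(d)//B3LYP-D3(BJ)/def2-SVP in the gas phase. As for the shift, set against B3LYP-D3(BJ)/def2-SVP, B3LYP/6-31G(d)//B3LYP-D3(BJ)/def2-SVP raises the barrier, counted from the reactant at its lowest located minimum, by 2.9 kcal/mol, both in electronic energy in the gas phase. Next in line, the calculation finds a 30.9 kcal/mol barrier in electronic energy above the reactant at its lowest located minimum at B3LYP-D3(BJ)/def2-TZVP//B3LYP-D3(BJ)/def2-SVP in the gas phase. For this level, set against B3LYP-D3(BJ)/def2-SVP, B3LYP-D3(BJ)/def2-TZVP//B3LYP-D3(BJ)/def2-SVP raises the barrier, counted from the reactant at its lowest located minimum, by 6.5 kcal/mol, both in electronic energy in the gas phase. Its value for the separated products is a 19.5 kcal/mol reaction energy in electronic energy between the separate, relaxed molecules of the two sides at B3LYP-D3(BJ)/def2-TZVP//B3LYP-D3(BJ)/def2-SVP in the gas phase. The remaining level assigns the step a 30.7 kcal/mol barrier in electronic energy above the reactant at its lowest located minimum at ωB97X-D/6-311+G(d,p)//B3LYP-D3(BJ)/def2-SVP in the gas phase. In this case, set against B3LYP-D3(BJ)/def2-SVP, ωB97X-D/6-311+G(d,p)//B3LYP-D3(BJ)/def2-SVP raises the barrier, counted from the reactant at its lowest located minimum, by 6.3 kcal/mol, both in electronic energy in the gas phase.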